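`CO[C:1](=[CH2:3])[O:9][CH2:5][C:4](c1cccc(C#N)c1)=[CH2:2]>>CO[C:1]([CH2:3][CH2:2][C:4](c1cccc(C#N)c1)=[CH2:5])=[O:9]`

`CO[C:1](=[CH2:3])[O:9][CH2:5][C:4](C(=O)N(C)C)=[CH2:2]>>CO[C:1]([CH2:3][CH2:2][C:4](C(=O)N(C)C)=[CH2:5])=[O:9]`

One class holds both reactions shown: taken from left to right as drawn, either one is a Claisen-type [3,3]-sigmatropic rearrangement of an allyl vinyl or allyl aryl ether, sulfide or amine.

One group is changed between the two structures: a 3-cyanophenyl ring in the 3-cyanophenyl member, a dimethylcarbamoyl group in the dimethylcarbamoyl member. The left-hand side of each reaction is an open-chain ether. In it, C1 carries a methoxy group, the oxygen O9 and a double bond to the methylene carbon C3. O9 is bonded to the methylene carbon C5, C5 is bonded to C4, and C4 has a double bond to the methylene carbon C2. The right-hand side of each reaction is an open-chain methyl ester, with C1 as the ester carbon and O9 as its carbonyl oxygen. The chain of C1, C3, C2 and C4 ends in a double bond from C4 to the methylene carbon C5. The right-hand side has a new C3-C2 bond, and the O9-C5 bond is gone. C1-O9 and C5-C4 each rise to a double bond, while C3-C1 and C4-C2 each drop to a single bond. All of this applies to both members alike. The changed group sits on C4 on both sides, directly on an atom whose bonds change. In the 3-cyanophenyl member, the cyano group stands further off, at the meta position of the ring.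

Either member's reaction energy is a difference between the reactant and the product, each at its lowest located minimum: right-hand side less left-hand side; the four reaction energies are electronic energies, computed for the gas phase; at neither level is a structure relaxed again: reactants and products stand as optimised at B3LYP-D3(BJ)/def2-SVP; a difference of 1.0 kcal/mol or less is too close to call; above that, the lower reaction energy is the more negative or less positive one.

At M06-2X/def2-TZVP the reaction energy of the 3-cyanophenyl member is -34.1 kcal/mol and that of the dimethylcarbamoyl member -36.4 kcal/mol; the dimethylcarbamoyl member's reaction energy is the lower of the two, by 2.3 kcal/mol.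

For the reaction energy at ωB97M-V/def2-TZVP the calculation returns -37.0 kcal/mol for the 3-cyanophenyl member and -39.1 kcal/mol for the dimethylcarbamoyl member: the dimethylcarbamoyl member is lower in reaction energy by 2.1 kcal/mol.

The difference, the dimethylcarbamoyl member's reaction energy less the 3-cyanophenyl member's, is what a formal exchange would cost or give: the dimethylcarbamoyl member's reaction forwards together with the 3-cyanophenyl member's backwards.

The step from M06-2X/def2-TZVP to ωB97M-V/def2-TZVP changes the reaction energy of the 3-cyanophenyl member by -2.9 kcal/mol and that of the dimethylcarbamoyl member by -2.7 kcal/mol; that takes the difference from -2.3 kcal/mol to -2.1 kcal/mol: a change of 0.2 kcal/mol.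

From 1,490 reactions of this class 1,459 pairs were formed and counted: one reaction energy shifts by 2.6 kcal/mol and a pair's difference by 0.3 kcal/mol (median sizes); in eight pairs out of ten the difference changes by 0.5 kcal/mol at most; a lower member is named at M06-2X/def2-TZVP in 1,037 pairs; at ωB97M-V/def2-TZVP that member stays lower in 982, gives way in none, and the call is too close in 55; this pair was itself counted.

On a further pair from this class, the difference at M06-2X/def2-TZVP is kept as the estimate at ωB97M-V/def2-TZVP, with 0.5 kcal/mol either way covering eight cases out of ten; of the 1,037 ranked pairs the ranking survives in 982; single reaction energies are shifted at least twice as much, 2.6 kcal/mol against 0.3 kcal/mol in the median; the 0.5 kcal/mol reflects how the differences scatter, not how accurate either level is.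

Held against that rule, this pair's difference changes by 0.2 kcal/mol, within the rule's 0.5 kcal/mol; the dimethylcarbamoyl member stays the lower member, at M06-2X/def2-TZVP and at ωB97M-V/def2-TZVP.

How often such an estimate holds was counted on some computed cases of the class; for further cases it may hold less often.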